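`C[C@@H:4]([O:1]N)[CH2:8][NH2:2]`

The ring of atoms in which the bonds change holds four atoms at the saddle point: C4, O1, C8 and N2. The reaction as drawn is `C[C@@H:4]([O:1]N)[CH2:8][NH2:2]>>C[C@H:4]([NH2:2])[CH2:8][O:1]N`. A carbon-nitrogen bond forms, a carbon-oxygen bond forms, a carbon-nitrogen bond breaks and a carbon-oxygen bond breaks: this pattern the step shares with the other members of its class, steps that start from one molecule, all from two public data sets, all recomputed at one level. Membership goes by the changing bonds and by which of them share an atom, not by what else the molecule bears; the largest member has 9 non-hydrogen atoms.

The reactant `C[C@H:4]([CH2:8][NH2:2])[O:1]N` is one neutral open-chain molecule with a backbone of three carbons: the methyl carbon, C4 and C8. No atom in either structure carries a formal charge. C4 is a stereocentre and bears the methyl group, one hydrogen, O1 and C8. O1 links C4 to an unlabelled terminal amino nitrogen, and this oxygen and nitrogen make up an aminooxy group. C8 is a methylene carbon bonded to C4 and N2, and N2 is the nitrogen of a primary amino group. Two bonds break: C4-O1, which ties the aminooxy group to the chain, and C8-N2, which ties the amino group to it. The product `C[C@H:4]([NH2:2])[CH2:8][O:1]N` is a constitutional isomer of the reactant: C4-N2 forms and C4 now bears the amino group, and C8-O1 forms and the methylene carbon C8 now bears the aminooxy group.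

Measured from the minimum at the reactant end of the path, the two barriers share one level, B3LYP-D3(BJ)/def2-SVP, which also gave geometries and harmonic frequencies; the gas counts as ideal, 1 atm, 298.15 K; in this class one molecule passes through the saddle point. A free energy of activation holds more than the electronic barrier: the changes in zero-point energy and thermal enthalpy, and the entropy change times minus the temperature. In electronic energy the barrier is 85.4 kcal/mol, in free energy 81.6 kcal/mol: this step's correction comes to -3.8 kcal/mol. In the 104 steps counted for this class the median correction is -4.1 kcal/mol, four in five from -5.5 kcal/mol to -2.4 kcal/mol; this step's correction lies inside that range. Taking 4.1 kcal/mol off the electronic barrier of each of these steps gave the one in free energy to within 1.7 kcal/mol in at least four cases in five: the margin to keep. Checked on this step itself: 81.3 kcal/mol from the rule, 81.6 kcal/mol from the calculation, a distance of 0.3 kcal/mol, inside the margin.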